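`ClC[C:4](CCl)=[O+:5][O-:1].[OH2:7]>>ClC[C:4](CCl)([O:5][OH:1])[OH:7]`

`ClC[C:4](CCl)=[O+:5][O-:1].C[OH:7]>>C[O:7][C:4](CCl)(CCl)[O:5][OH:1]`

Taken from left to right as drawn, each of the two reactions is an addition of the O-H bond of a single water or alcohol molecule across a carbonyl oxide, computed in the gas phase.

The one change between the two reactions is the group on O7: a hydrogen atom in the hydrogen member, a methyl group in the methyl member. On the left-hand side of each stand two molecules. One is the carbonyl oxide, with two chloromethyl groups on C4, a double bond C4-O5, a positive charge on O5 and a negative charge on the end oxygen O1. The other is water in the hydrogen member and methanol in the methyl member, with H7 on O7. On the right-hand side stands one neutral molecule, with O7 and O5 both on C4 and the former H7 on O1. The new bonds are C4-O7 and O1-H7, the O7-H7 bond is lost, and C4-O5 drops to a single bond. The changed group stands on O7 on both sides, directly on an atom whose bonds change; on the right-hand side it is one atom removed from C4.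

At neither level is a structure relaxed again: reactants and products stand as optimised at B3LYP-D3(BJ)/def2-SVP; neither the kind of energy nor the medium changes: each number is an electronic reaction energy in the gas phase; either member's reaction energy is a difference between the separate, relaxed molecules of the two sides: right-hand side less left-hand side; which member has the lower, that is the more negative, reaction energy is said only for differences above 1.0 kcal/mol.

At B3LYP-D3(BJ)/def2-SVP the reaction energy of the hydrogen member is -50.0 kcal/mol and that of the methyl member -50.7 kcal/mol; the two differ by 0.7 kcal/mol: too close to call.

Taken at ωB97M-V/def2-TZVP, the reaction energy is -48.9 kcal/mol in the hydrogen member's case and -51.0 kcal/mol in the methyl member's, so that the methyl member lies 2.1 kcal/mol lower.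

The difference, the methyl member's reaction energy less the hydrogen member's, is what a formal exchange would cost or give: the methyl member's reaction forwards together with the hydrogen member's backwards.

The step from B3LYP-D3(BJ)/def2-SVP to ωB97M-V/def2-TZVP changes the reaction energy of the hydrogen member by +1.1 kcal/mol and that of the methyl member by -0.3 kcal/mol; with its sign, the difference is -0.7 kcal/mol before and -2.1 kcal/mol after the change, 1.4 kcal/mol apart.

From 119 reactions of this class 156 pairs were formed and counted: a pair's difference changes by a median of 1.1 kcal/mol, against 1.4 kcal/mol for a reaction energy alone, both as sizes; in eight pairs out of ten the change is 1.8 kcal/mol or less; 99 pairs can be ranked at B3LYP-D3(BJ)/def2-SVP, and at ωB97M-V/def2-TZVP the ranking is unchanged in 85, reversed in 1 and lost, as too close, in 13; this pair was itself counted for the class.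

If a pair is a new one of this class, take the difference as it stands at B3LYP-D3(BJ)/def2-SVP and use that value at ωB97M-V/def2-TZVP: eight pairs out of ten stay within 1.8 kcal/mol; in 85 of the 99 ranked pairs the lower member stays the same; single reaction energies are shifted more, but less than twice as much: 1.4 kcal/mol against 1.1 kcal/mol in the median; agreement between the two settings is counted; the accuracy of either level is a separate matter.

This pair's own difference changes by 1.4 kcal/mol between the two settings, within the rule's 1.8 kcal/mol; the call is too close at B3LYP-D3(BJ)/def2-SVP; at ωB97M-V/def2-TZVP the lower reaction energy belongs to the methyl member.

How often such an estimate holds was counted on some computed cases of the class; for further cases it may hold less often.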